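`C=[C:4]([C:6]#N)/[C:8](O)=[N:1]/C`

The ring of four atoms in which the bonds change at the saddle point is made up of N1, C6, C4 and C8 in the step `C=[C:4]([C:6]#N)/[C:8](O)=[N:1]/C>>C=[C:4]=[C:8](O)[N:1](C)[C:6]#N`. The bonds that change in this step: a carbon-nitrogen bond forms, a carbon-carbon bond breaks, a carbon-carbon single bond becomes a double bond and a carbon-nitrogen double bond becomes a single bond; the members of its class, steps that start from one molecule, drawn from a public data set and recomputed here, share this pattern. In the steps of one class the same bonds change and the same ones share an atom; the members have at most 10 non-hydrogen atoms.

The reactant is an open-chain molecule, neutral as drawn. At C4 stand three carbon partners: a methylene end, joined by a double bond; C6, the carbon of the cyano group; and C8. C8 carries a hydroxyl group and is joined by a double bond to N1, and N1 carries a methyl group. C6 is the atom that changes its partner: C4-C6 breaks and N1-C6 forms, and the cyano group stands on N1 in the product. C8-C4 rises to a double bond, and C8-N1 drops to a single bond. The product is an allene: C4 now bears two double bonds, one to the methylene end and one to C8, and C8 bears the hydroxyl group and N1. N1 now has three single bonds, to the methyl group, to C8 and to the cyano group.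

The two barriers told here count from the minimum at the reactant end of the path; in this class one molecule passes through the saddle point; all at B3LYP-D3(BJ)/def2-SVP in the gas phase, the geometries and harmonic frequencies too. To the electronic barrier is added the change in zero-point energy, the energy that a molecule's vibrations keep even at absolute zero. -1.2 kcal/mol: that is the correction of this step, whose barrier is 64.5 kcal/mol in electronic energy and 63.3 kcal/mol with zero-point energy. Four in five of 281 counted steps of the class show a correction from -3.2 kcal/mol to -1.4 kcal/mol, median -2.1 kcal/mol; this step's correction lies over that range. A margin of 1.1 kcal/mol around the electronic barrier less 2.1 kcal/mol took in at least four in five of these steps: keep it for a further step. What the median correction gives here, 62.4 kcal/mol, misses the computed 63.3 kcal/mol by 0.9 kcal/mol: inside the margin; the margin is the longer of that range's two sides from the median, so a step beyond the end nearer the median can still lie inside it.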